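The bonds to make in `CC(C)/[CH:2]=[S+:9]/[O-:8].C/[CH:7]=[CH:1]/c1ccco1>>CC(C)[C@@H:2]1[S:9][O:8][C@H:7](C)[C@H:1]1c1ccco1` are C2-C1 and O8-C7. No bond is drawn as breaking outright. What the drawing does show is this: C2-S9 drops to a single bond, and C1-C7 drops to a single bond. The step drawn here, read from left to right, is a 1,3-dipolar cycloaddition of a sulfine (a thiocarbonyl oxide) to an alkene.

Reading the left side atom by atom. In `CC(C)/[CH:2]=[S+:9]/[O-:8]`, C2 carries one hydrogen and the isopropyl group and is double-bonded to S9. S9 carries the formal positive charge and is joined to O8, which carries the formal negative charge. So the three-atom unit C2, S9, O8 has carbon at one end and oxygen at the other. In `C/[CH:7]=[CH:1]/c1ccco1`, C1 and C7 are the two alkene carbons: C7 carries the methyl group, and C1 carries the furan ring, attached through the ring carbon next to the ring oxygen.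

Pairing the ends as drawn, C2 meets C1 and O8 meets C7, so the ring that closes runs C2, S9, O8, C7, C1 and back to C2: five atoms. Both formal charges are gone on the right side, `CC(C)[C@@H:2]1[S:9][O:8][C@H:7](C)[C@H:1]1c1ccco1`, where S9 is joined to C2 and O8 by single bonds. C2 keeps the isopropyl group, C7 the methyl group and C1 the furan ring. Three ring carbons are stereocentres as drawn. The transition state here is endo, with the methyl group as the reference group.

Conventions for everything below. For these notes, energies are given in electronic energy at B3LYP-D3(BJ)/def2-SVP in the gas phase, unless something else is named, and a barrier is counted from the complex of the two partners. Likewise, bond orders are Wiberg bond orders in the IAO basis. The path runs in one stage.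

Look at the distances C2-C1 and O8-C7: 27% into the stretch of the path in which the bonds change, the electronic energy at B3LYP-D3(BJ)/def2-SVP in the gas phase stands at 13.6 kcal/mol above the complex of the two partners; C2-C1 is 2.51 Å long (bond order 0.14), O8-C7 is 2.32 Å long (0.15).

Where does the transition state lie? The transition state lies at 48% of the stretch of the path in which the bonds change. How high does it stand? The calculation finds a barrier of 17.1 kcal/mol in electronic energy above the complex of the two partners at B3LYP-D3(BJ)/def2-SVP in the gas phase. The same saddle point also comes with a barrier of 24.2 kcal/mol in electronic energy above the complex of the two partners at ωB97M-V/def2-TZVP//B3LYP-D3(BJ)/def2-SVP in the gas phase. How far have the two forming bonds come by then? The two forming bonds have made 36% of their change in bond order at the transition state, on average: by that measure (under 40% early, over 60% late) it is early; where it lies on the way, in per cent of the stretch, is another measure.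

Back to C2-C1 and O8-C7 once more: 75% into the stretch of the path in which the bonds change, the electronic energy at B3LYP-D3(BJ)/def2-SVP in the gas phase stands at 5.4 kcal/mol above the complex of the two partners; C2-C1 is 2.00 Å long (bond order 0.71), O8-C7 is 1.77 Å long (0.72).

Worth noting: at 75% of that stretch the path is not yet at its end: the energy there lies 35.0 kcal/mol above the minimum at the product end of the path. The step carries a reaction energy in electronic energy between the minima at the two ends of the path at B3LYP-D3(BJ)/def2-SVP in the gas phase that comes to -29.6 kcal/mol. Oxidised sulfur needs a larger basis than def2-SVP. On the same geometries the more reliable ωB97M-V/def2-TZVP gives this step a reaction energy of -26.8 kcal/mol.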